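Notes to self on the step `CCO[C@H:2]([O:9][CH:3]=[CH2:5])[CH:8]=[CH2:6]>>CCO/[CH:2]=[CH:8]\[CH2:6][CH2:5][CH:3]=[O:9]`. Start with what is drawn. C2 carries an ethoxy group, a hydrogen, the vinyl group made of C8 and C6, and O9. O9 in turn carries the other vinyl group, C3 and C5. C5 and C6 are plain methylene ends with nothing else on them. The atoms C5, C3, O9, C2, C8 and C6 are the ones that react, and the product is the aldehyde `CCO/C=C\CCC=O`.

Bond by bond: C5-C6 forms and O9-C2 breaks. C3-O9 rises to a double bond, as does C2-C8. C5-C3 drops to a single bond, and so does C8-C6. At the saddle point the reacting atoms make a ring of six atoms, a chair.

Now the blind view, from structures alone. The forecaster reasoned that the breaking bond should be polarized at the saddle point, with the oxygen expected to turn partly negative and the carbon partly positive. The forecaster argued that the lone pairs of the ethoxy oxygen on that carbon would bring the barrier below that of the unsubstituted parent. It also expected the ethoxy group's conjugation with the new double bond to be felt in part already at the saddle point. For the reaction energy, the forecaster judged that a carbonyl group plus an alkene would be worth more than a vinyl ether plus an alkene. The forecaster thought that the two oxygens on one carbon in the reactant would trim that gain, while the conjugated enol ether in the product was expected to add to it.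

Convention before any energy: energies are given in electronic energy at ωB97M-V/def2-TZVP//B3LYP-D3(BJ)/def2-SVP in the gas phase, unless something else is named, and a barrier is counted from the reactant at its lowest located minimum. The climb comes out as a 29.7 kcal/mol barrier in electronic energy above the reactant at its lowest located minimum at ωB97M-V/def2-TZVP//B3LYP-D3(BJ)/def2-SVP in the gas phase. On the height of the saddle point, the blind forecast of 24.0 kcal/mol for the barrier in electronic energy above the reactant at its lowest located minimum at ωB97M-V/def2-TZVP//B3LYP-D3(BJ)/def2-SVP in the gas phase came out 5.7 kcal/mol too low. The blind forecast of -16.0 kcal/mol for the reaction energy in electronic energy between the separate, relaxed molecules of the two sides at ωB97M-V/def2-TZVP//B3LYP-D3(BJ)/def2-SVP in the gas phase came out 0.1 kcal/mol too high, which counts as a hit.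

From where is the count taken? The other starting point gives a 29.7 kcal/mol barrier in electronic energy above the minimum at the reactant end of the path at ωB97M-V/def2-TZVP//B3LYP-D3(BJ)/def2-SVP in the gas phase.

Next, other levels on frozen geometries: keeping the structures of the saddle point and of the minima on both sides as B3LYP-D3(BJ)/def2-SVP gave them, the barrier in electronic energy above the reactant at its lowest located minimum in the gas phase is 23.2 kcal/mol at B3LYP-D3(BJ)/def2-SVP, 30.4 kcal/mol at M06-2X/def2-TZVP, 26.3 kcal/mol at PBE0-D3(BJ)/def2-SVP, 29.0 kcal/mol at ωB97X-D/def2-TZVP and 29.7 kcal/mol at ωB97M-V/def2-TZVP. Spelled out as shifts: in electronic energy in the gas phase, the change from B3LYP-D3(BJ)/def2-SVP to PBE0-D3(BJ)/def2-SVP//B3LYP-D3(BJ)/def2-SVP raises the barrier, counted from the reactant at its lowest located minimum, by 3.1 kcal/mol. Then, in electronic energy in the gas phase, the change from B3LYP-D3(BJ)/def2-SVP to ωB97X-D/def2-TZVP//B3LYP-D3(BJ)/def2-SVP raises the barrier, counted from the reactant at its lowest located minimum, by 5.9 kcal/mol. Likewise, in electronic energy in the gas phase, the change from B3LYP-D3(BJ)/def2-SVP to M06-2X/def2-TZVP//B3LYP-D3(BJ)/def2-SVP raises the barrier, counted from the reactant at its lowest located minimum, by 7.2 kcal/mol.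

Media come at the end. For toluene, going from the gas phase to a conductor-like polarizable continuum model of toluene at B3LYP-D3(BJ)/def2-SVP, in electronic energy, moves the barrier, counted from the reactant at its lowest located minimum, by 0.9 kcal/mol, which counts as about the same, and going from the gas phase to the SMD (solvation model based on density) continuum model of toluene at B3LYP-D3(BJ)/def2-SVP, in electronic energy, lowers the barrier, counted from the reactant at its lowest located minimum, by 1.2 kcal/mol. For acetonitrile, going from the gas phase to a conductor-like polarizable continuum model of acetonitrile at B3LYP-D3(BJ)/def2-SVP, in electronic energy, lowers the barrier, counted from the reactant at its lowest located minimum, by 1.6 kcal/mol, and going from the gas phase to the SMD (solvation model based on density) continuum model of acetonitrile at B3LYP-D3(BJ)/def2-SVP, in electronic energy, lowers the barrier, counted from the reactant at its lowest located minimum, by 1.8 kcal/mol.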